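What can be read off `Fc1cccc(/[CH:6]=[CH:8]\[O:1][CH2:7][CH:3]=[CH2:4])c1` before any number is brought in? C6 carries the meta-fluorophenyl group and is doubly bonded to C8. C8 carries O1, and the aryl group and O1 stand cis across that double bond. The fluorine sits at the meta position of the aryl ring, outside the reacting atoms. O1 is joined to C7, a methylene carbon. C7 is bonded to C3, and C3 is doubly bonded to C4, a methylene end. The allyl chain carries no substituent.

What must change? The reaction is `Fc1cccc(/[CH:6]=[CH:8]\[O:1][CH2:7][CH:3]=[CH2:4])c1>>Fc1cccc([C@@H:6]([CH2:4][CH:3]=[CH2:7])[CH:8]=[O:1])c1`. C6-C4 forms and O1-C7 breaks. C8-O1 rises to a double bond and C7-C3 rises to a double bond, while C6-C8 drops to a single bond and C3-C4 drops to a single bond. The drawn product is an aldehyde whose carbon C6 bears the aryl group and the allyl chain.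

Where, then, is the fork? Both paths make and break the very same bonds and end in the same `C=CC[C@@H](C=O)c1cccc(F)c1`. They go by different names, boat and chair, after the shape taken at the transition state by the ring of six reacting atoms.

What may be assumed about these two shapes from the structures alone? The forecaster reasoned that the chair would keep the two partial double bonds staggered. The forecaster argued that the boat would force the forming and breaking bonds to eclipse. The forecaster judged that the cis aryl group on C6 would sit pseudoaxial in the chair and would trim the margin somewhat. The forecaster expected that the chair transition state would be lower, and it expected a margin typical of a simply substituted acyclic system, reduced a little by that aryl group.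

Energies are given in electronic energy at ωB97M-V/def2-TZVP//B3LYP-D3(BJ)/def2-SVP in the gas phase, unless something else is named, and a barrier is counted from the reactant at its lowest located minimum. On the order of the two barriers, the blind forecast that the chair path would have the lower barrier holds: the barrier in electronic energy above the reactant at its lowest located minimum at ωB97M-V/def2-TZVP//B3LYP-D3(BJ)/def2-SVP in the gas phase on the boat path, 36.2 kcal/mol, is higher than that on the chair path, 31.7 kcal/mol. The blind forecast of 4.0 kcal/mol for the gap by which the chair path would lie below the other, both barriers taken in electronic energy above the reactant at its lowest located minimum at ωB97M-V/def2-TZVP//B3LYP-D3(BJ)/def2-SVP in the gas phase, came out 0.5 kcal/mol too small, which counts as a hit.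

What does the calculation say of the gap itself? The barrier in electronic energy above the reactant at its lowest located minimum at ωB97M-V/def2-TZVP//B3LYP-D3(BJ)/def2-SVP in the gas phase of the chair path lies 4.5 kcal/mol below that of the boat path. The chair path is favoured over the boat path, of the paths computed.

And what of the end of each path? Here the reaction energy in electronic energy between the separate, relaxed molecules of the two sides at ωB97M-V/def2-TZVP//B3LYP-D3(BJ)/def2-SVP in the gas phase on the boat path, -15.7 kcal/mol, and that on the chair path, -15.7 kcal/mol, are about the same.

Next come the transition states themselves. What has to be known is how far each bond has come, and that needs a definition: bond orders are Wiberg bond orders in the IAO basis and charges are IAO charges, at B3LYP-D3(BJ)/def2-SVP. Where on the path do the two saddle points stand? The transition state is central in both paths. Which of the forming and breaking bonds has moved on in each? At the boat transition state, O1-C7 is further along than C6-C4, and at the chair transition state, O1-C7 is further along than C6-C4. Do progress and charge tell the two shapes apart? The two paths are about the same in the mean share of their change in bond order that the two forming and breaking bonds have made, the charge on C6, the charge on O1, the charge on C7 and the charge on C4, all at the transition state. Does the evenness of the bond changes separate them? The synchronicity at the boat transition state, 0.54, is smaller than that at the chair transition state, 0.61.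

A final question: what do the barriers come to at the level that produced the geometries? The barrier in electronic energy above the reactant at its lowest located minimum at B3LYP-D3(BJ)/def2-SVP in the gas phase on the chair path, 25.5 kcal/mol, is lower than that on the boat path, 28.9 kcal/mol.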